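`CC(C)(C)/[C:4](=[N:9]\C)[N:3]=[N+:5]=[N-:2]>>CC(C)(C)[c:4]1[n:9](C)[n:2][n:5][n:3]1`

`C/[N:9]=[C:4](\c1cccnc1)[N:3]=[N+:5]=[N-:2]>>C[n:9]1[c:4](-c2cccnc2)[n:3][n:5][n:2]1`

Taken from left to right as drawn, each of the two reactions is an azide-tetrazole ring closure.

One change between the two: the group on C4 is tert-butyl in the tert-butyl member and 3-pyridyl in the 3-pyridyl member. Left-hand side of both: an open-chain azide. C4 carries a double bond to N9, which bears a methyl group, and a single bond to N3, the start of the azide chain N3, N5, N2, with a formal plus on N5 and a formal minus on N2. Right-hand side of both: a tetrazole, a five-membered ring of one carbon and four nitrogens, with no formal charges. Ring atoms in sequence: C4, N9, N2, N5, N3. New on the right is the N9-N2 bond, which closes the ring. No drawn bond is gone outright. C4-N3 rises to a double bond, and N9-C4 and N3-N5 each drop to a single bond. The changed group sits directly on C4 on both sides, on an atom whose bonds change; on the right, C4 stands between N9 and N3 in the ring. That puts the group next to N9, one end of the new bond. In the tert-butyl member it is attached through a carbon carrying three methyl groups. In the 3-pyridyl member it is attached through a carbon of a six-membered ring whose nitrogen lies two bonds from that carbon.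

Reactants and products keep the structures optimised at B3LYP-D3(BJ)/def2-SVP, at whichever level their energy is computed; reaction energies are ranked with their signs, the more negative being the lower, and not ranked at 1.0 kcal/mol or less apart; for both members the reaction energy is taken between the reactant and the product, each at its lowest located minimum, right-hand side less left-hand side; gas phase and electronic energy are common to the four reaction energies.

For the reaction energy at B3LYP-D3(BJ)/def2-SVP the calculation returns -20.2 kcal/mol for the tert-butyl member and -18.0 kcal/mol for the 3-pyridyl member; the two differ by 2.2 kcal/mol, with the tert-butyl member the lower.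

At B3LYP-D3(BJ)/def2-TZVP the tert-butyl member shows a reaction energy of -19.2 kcal/mol, the 3-pyridyl member one of -16.5 kcal/mol, so that the tert-butyl member lies 2.7 kcal/mol lower.

The 3-pyridyl member's reaction energy less the tert-butyl member's equals the energy of an exchange on paper, in which the 3-pyridyl member's reaction runs forwards and the tert-butyl member's backwards.

The step from B3LYP-D3(BJ)/def2-SVP to B3LYP-D3(BJ)/def2-TZVP changes the reaction energy of the tert-butyl member by +1.0 kcal/mol and that of the 3-pyridyl member by +1.5 kcal/mol; the difference reads +2.2 kcal/mol at B3LYP-D3(BJ)/def2-SVP and +2.7 kcal/mol at B3LYP-D3(BJ)/def2-TZVP and so changes by 0.5 kcal/mol.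

Within the class (447 counted pairs from 391 reactions), 0.1 kcal/mol is the median size of a difference's change, 0.1 kcal/mol that of a reaction energy's shift; in eight pairs out of ten the change is 0.3 kcal/mol or less; a lower member is named at B3LYP-D3(BJ)/def2-SVP in 162 pairs; at B3LYP-D3(BJ)/def2-TZVP that member stays lower in 153, gives way in none, and the call is too close in 9; this pair was itself counted for the class.

For one more pair from the class, take the difference at B3LYP-D3(BJ)/def2-TZVP to be its value at B3LYP-D3(BJ)/def2-SVP: within 0.3 kcal/mol of that value eight times out of ten; the lower member stays the lower in 153 of 162 pairs that can be ranked; in this class one reaction energy alone shifts no more than a difference changes: 0.1 kcal/mol against 0.1 kcal/mol in the median; the counts compare one setting with the other and give no verdict on either level.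

This pair: a change of 0.5 kcal/mol in the difference, outside the 0.3 kcal/mol that covers eight pairs in ten; at B3LYP-D3(BJ)/def2-SVP as at B3LYP-D3(BJ)/def2-TZVP, the lower reaction energy belongs to the tert-butyl member.

How often such an estimate holds was counted on some computed cases of the class; for further cases it may hold less often.

On the same geometries the more reliable ωB97M-V/def2-TZVP gives reaction energies of -26.8 kcal/mol for the tert-butyl member and -23.3 kcal/mol for the 3-pyridyl member.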